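`COC[C@H:1](C)[C:6](=O)[N:4]=[N+:7]=[N-:9]>>COC[C@H:1](C)[N:4]=[C:6]=O.[N:7]#[N:9]`

`CC(C)(C)[C@@H:1](C)[C:6](=O)[N:4]=[N+:7]=[N-:9]>>CC(C)(C)[C@@H:1](C)[N:4]=[C:6]=O.[N:7]#[N:9]`

As drawn, from left to right, either reaction is a Curtius rearrangement.

Same core in both: an acyl azide on a stereocentre. C1 carries a hydrogen and a methyl group and is bonded to the carbonyl carbon C6. C6 holds its oxygen and N4, and N4 begins the azide chain N4, N7, N9, drawn with a positive charge on N7 and a negative one on N9. The bond changes are shared as well: C1-N4 forms, C1-C6 breaks, N4-N7 breaks. C6-N4, drawn single, rises to a double bond.

The one changed group sits on C1 itself, an atom that gains one bond and gives up another. In the methoxymethyl member it is a methylene attached to C1, whose oxygen carries a methyl group. In the tert-butyl member it is a quaternary carbon bearing three methyl groups. Neither group has a bond that changes in the drawing.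

Products, for each member: an isocyanate, with C1 now on N4, N4 double-bonded to C6 and C6 double-bonded to its oxygen, plus dinitrogen, where N7-N9 ends as a triple bond. C1 remains a stereocentre in the isocyanate as drawn.

Gaps of 1.0 kcal/mol or less are left uncalled; one set of geometries, from B3LYP-D3(BJ)/def2-SVP, serves both kinds of energy, and the harmonic frequencies come from there too; the two barriers have one kind of zero: the reactant at its lowest located minimum; every barrier below is computed at B3LYP-D3(BJ)/def2-SVP in the gas phase; the free energies are for 298.15 K, each molecule taken as an ideal gas at 1 atm.

The methoxymethyl member comes to a barrier of 35.7 kcal/mol in electronic energy, the tert-butyl member to one of 33.9 kcal/mol; between the two lies a gap of 1.8 kcal/mol, the tert-butyl member being the lower.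

In free energy one finds a barrier of 32.4 kcal/mol for the methoxymethyl member and of 30.5 kcal/mol for the tert-butyl member; the tert-butyl member's is the lower by 1.9 kcal/mol.

Going from electronic energy to free energy, the barrier of the methoxymethyl member moves by -3.3 kcal/mol, that of the tert-butyl member by -3.4 kcal/mol; the gap between the two, counted as the tert-butyl member's barrier less the methoxymethyl member's, changes from -1.8 kcal/mol to -1.9 kcal/mol, by 0.1 kcal/mol.

Across 297 counted pairs of 203 reactions in this class, the sizes of the moves have these medians: 3.7 kcal/mol for a barrier, 0.4 kcal/mol for a gap; for eight of ten gaps the move is 0.6 kcal/mol or less; where the gap is called in electronic energy, in 146 pairs, the order holds in free energy in 126, turns in none and is too close to call in 20; this pair is among those counted.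

For a further pair of this class, the estimate of the gap in free energy is the gap in electronic energy, to within 0.6 kcal/mol in eight cases of ten; against a gap's 0.4 kcal/mol, a barrier's own median move is 3.7 kcal/mol: twice as much or more; what is counted is how the change of the kind of energy carries through a pair, not the error of the harmonic treatment.

With 0.1 kcal/mol, the move of this pair's gap lies within the 0.6 kcal/mol that eight of ten keep; the pair's order holds: the tert-butyl member has the lower barrier in electronic energy and in free energy.

How often such an estimate holds was counted on some computed cases of the class; for further cases it may hold less often.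

Outside that comparison, on the same geometries, the more reliable ωB97M-V/def2-TZVP gives electronic barriers of 27.9 kcal/mol for the methoxymethyl member and 26.0 kcal/mol for the tert-butyl member.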